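`CC(C)[C:2]#[N+:5][O-:6].C[C:4]#[C:9]C>>CC(C)[c:2]1[n:5][o:6][c:9](C)[c:4]1C`

`Fc1ccc([C:2]#[N+:5][O-:6])cc1.C[C:4]#[C:9]C>>C[c:4]1[c:2](-c2ccc(F)cc2)[n:5][o:6][c:9]1C`

The pair shown is made of two reactions of a single class: each time, from left to right as drawn, a 1,3-dipolar cycloaddition of a nitrile oxide to an alkyne.

The single change between the two drawings is the group on C2: the isopropyl member has an isopropyl group there, the 4-fluorophenyl member a 4-fluorophenyl group. On the left-hand side of each reaction stand two separate molecules. One is the nitrile oxide, with C2 triple-bonded to N5, a positive formal charge on N5 and a negative one on O6. The other is the alkyne, with a triple bond between C4 and C9 and a methyl group on each of these two carbons. On the right-hand side stands one molecule, built on a ring of five atoms: C2, N5, O6, C9 and C4. That side has two bonds that the left-hand side has not: C2-C4 and O6-C9. Gone are the two triple bonds: C2-N5 and C4-C9 are double bonds in the ring as drawn. The formal charges on N5 and O6 are gone as well. The changed group is bonded directly to C2 on both sides, and C2 is an atom whose bonds change: it carries the new bond C2-C4 on the right-hand side. In the 4-fluorophenyl member the fluorine stands on the ring carbon opposite the one bonded to C2.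

Lower means more negative or less positive, and a lower member is named only where the two differ by more than 1.0 kcal/mol; for both members the reaction energy is taken between the separate, relaxed molecules of the two sides, right-hand side less left-hand side; neither kind of energy has structures of its own: structures and harmonic frequencies are those of B3LYP-D3(BJ)/def2-SVP; the reaction energies compared come from the single level B3LYP-D3(BJ)/def2-SVP, for the gas phase; each free energy is that of ideal gases at 1 atm and 298.15 K; both reactions join two molecules into one; the entropy lost with the free motion of two molecules enters only the free energy, with a plus sign.

In electronic energy the reaction energy of the isopropyl member is -79.1 kcal/mol and that of the 4-fluorophenyl member -78.3 kcal/mol; with a difference of 0.8 kcal/mol no lower member is named.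

In free energy, -61.6 kcal/mol is computed as the reaction energy of the isopropyl member, -60.4 kcal/mol as that of the 4-fluorophenyl member; the isopropyl member's reaction energy is the lower of the two, by 1.2 kcal/mol.

The 4-fluorophenyl member's reaction energy less the isopropyl member's equals the energy of an exchange on paper, in which the 4-fluorophenyl member's reaction runs forwards and the isopropyl member's backwards.

The step from electronic energy to free energy changes the reaction energy of the isopropyl member by +17.5 kcal/mol and that of the 4-fluorophenyl member by +17.9 kcal/mol; that takes the difference from +0.8 kcal/mol to +1.2 kcal/mol: a change of 0.4 kcal/mol.

Within the class (245 counted pairs from 172 reactions), a pair's difference changes by a median of 0.7 kcal/mol, against 17.8 kcal/mol for a reaction energy alone, both as sizes; in eight pairs out of ten the change is 1.3 kcal/mol or less; 156 pairs can be ranked in electronic energy, and in free energy the ranking is unchanged in 143, reversed in none and lost, as too close, in 13; the pairs counted for the class include this pair.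

On a further pair from this class, no correction is applied: the difference in electronic energy is taken over in free energy, and eight times out of ten that misses by 1.3 kcal/mol or less; of the 156 ranked pairs the ranking survives in 143; a difference changes by 0.7 kcal/mol in the median, a reaction energy on its own shifts by 17.8 kcal/mol: at least twice as much; the 1.3 kcal/mol reflects how the differences scatter, not how accurate the harmonic treatment is.

In this pair the difference changes by 0.4 kcal/mol, within the rule's 1.3 kcal/mol; no ranking can be given in electronic energy; in free energy the isopropyl member is the lower.

How often such an estimate holds was counted on some computed cases of the class; for further cases it may hold less often.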